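What happens, bond by bond, in the step `C[c:1]1nc[cH:9][n:8][n:5]1.CS[C:3]#[CH:2]>>CS[c:3]1[cH:9]cn[c:1](C)[cH:2]1.[N:8]#[N:5]`, and where does its transition state lie?

The answer starts from the drawn structures. C1 carries the methyl group and has N5 as a neighbour in the six-membered ring; C9 carries a hydrogen and has N8 as its neighbour, and N5 and N8 are bonded to each other. Partner A is `C[c:1]1nc[cH:9][n:8][n:5]1`, which bears C1, N5, N8 and C9, and partner B is `[CH:2]#[C:3]SC`, which bears C2 and C3. On the alkyne, C3 carries the methylsulfanyl group and C2 carries a hydrogen, so the methyl-bearing carbon C1 meets the hydrogen-bearing end and C9 meets the sulfur-bearing end.

The step drawn here, read from left to right, is a Diels-Alder reaction of a triazine or pyridazine with an alkyne in which dinitrogen leaves in the same kinetic step. From the saddle point the path followed at this level leads down to the aromatic ring and dinitrogen and passes the bicyclic adduct's geometry without stopping at a minimum.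

Four bonds are at stake in the drawing: C1-C2 and C9-C3 form, C1-N5 and N8-C9 break, and the pair N5 and N8 departs as dinitrogen. The remaining ring nitrogen stays in the new ring, bonded to C1. How long are these four bonds at the saddle point? The optimised structure has 2.15 Å for C1-C2 and 2.20 Å for C9-C3 and 1.39 Å for C1-N5 and 1.38 Å for N8-C9 at the transition state.

How far has each bond come? Here by bond order is meant the Wiberg bond order in the IAO basis, at B3LYP-D3(BJ)/def2-SVP. The bond order of C1-C2 at the transition state, 0.35, and that of C9-C3, 0.33, are about the same. Along the path C1-C2 and C9-C3 change together. For the two ring bonds that break, C1-N5 stands at 16% of its change in bond order at the transition state, and N8-C9 stands at 15% of its change in bond order. As for the sequence across the two kinds of bond, along the path C1-C2 changes before C1-N5, and along the path C9-C3 changes before N8-C9. The four forming and breaking bonds have made 20% of their change in bond order on average at the transition state, and this is an early transition state. The path runs in two stages through a single transition state, with no minimum between them.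

Which motion carries the system across the saddle point? The structure has a single imaginary frequency of 491i cm-1. C1-C2 makes up 49% of the stretching of the four forming and breaking bonds in the imaginary mode, and C9-C3 makes up 48% of the stretching of the four forming and breaking bonds in the imaginary mode.

How high does this saddle point lie? Barriers are counted from the separated molecules; unless something else is named they are given in electronic energy, in the gas phase, at M06-2X/def2-TZVP//B3LYP-D3(BJ)/def2-SVP. The calculation gives a barrier of 22.6 kcal/mol at M06-2X/def2-TZVP//B3LYP-D3(BJ)/def2-SVP in the gas phase, in electronic energy, above the separated molecules.

What does it cost to bend each reactant into its shape at the saddle point? The electronic distortion energy of partner A at B3LYP-D3(BJ)/def2-SVP in the gas phase, 20.9 kcal/mol, is larger than that of partner B, 12.4 kcal/mol. Against that stands an electronic interaction energy of -14.6 kcal/mol between the two distorted partners at the transition state at B3LYP-D3(BJ)/def2-SVP in the gas phase.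

Where does the step end, once the aromatic ring and dinitrogen have separated? Its end comes with a reaction energy of -100.1 kcal/mol at M06-2X/def2-TZVP//B3LYP-D3(BJ)/def2-SVP in the gas phase, in electronic energy, between the separate, relaxed molecules of the two sides.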